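What happens to the bonds in `Fc1c(F)c(F)c([N:3]=[N+:2]=[N-:7])c(F)c1F.NC(=O)[CH:5]=[CH2:9]>>NC(=O)[C@@H:5]1[N:7]=[N:2][N:3](c2c(F)c(F)c(F)c(F)c2F)[CH2:9]1`, and how far does the barrier of this step depend on the kind of calculation?

Two bonds have to be made, N3-C9 and N7-C5; N3-N2 drops to a single bond, and C9-C5 drops to a single bond. The step drawn here, read from left to right, is a 1,3-dipolar cycloaddition of an azide to an alkene. Take the azide first. The left-hand molecule is pentafluorophenyl azide: a benzene ring carries five fluorine atoms, and its sixth ring carbon holds a chain of three nitrogens. N3 is the nitrogen joined to that ring carbon, N2 is the central nitrogen with the formal positive charge, and N7 is the terminal nitrogen with the formal negative charge. The right-hand molecule is acrylamide. Its carbon-carbon double bond runs between C9 and C5: C9 is the methylene end with two hydrogens, and C5 carries one hydrogen and the primary amide group. In the drawing, N3, which bears the aryl ring, pairs with the methylene end C9, and the terminal N7 pairs with C5, which bears the amide group. In the calculation, the reacting atoms at the saddle point form a ring of five atoms, and the amide's carbonyl group is s-cis to the reacting C9-C5 double bond.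

The product holds a new five-membered ring of C5, N7, N2, N3 and C9. N3 now bears the aryl ring, N2 and C9. N7-N2 is drawn double on both sides of the arrow. C5 now bears N7, C9, the amide group and one hydrogen, and it is drawn as a stereocentre.

Both barriers are electronic energies in the gas phase, counted from the separated molecules, on geometries from B3LYP-D3(BJ)/def2-SVP. -6.8 kcal/mol: by so much this step's barrier moves from B3LYP/def2-SVP, 15.2 kcal/mol, to B3LYP-D3(BJ)/def2-SVP, 8.4 kcal/mol. The class's own record, 443 steps computed alike: a median move of -7.8 kcal/mol, eight of ten from -9.4 kcal/mol to -6.3 kcal/mol: this step lies inside that span. A next step of this class computed alike: its barrier at B3LYP/def2-SVP plus the class's median, give or take 1.6 kcal/mol, is what to expect at B3LYP-D3(BJ)/def2-SVP: it held in eight of ten or more of these steps. Held against this step: the sum, 7.4 kcal/mol, lies 1.0 kcal/mol from the barrier at B3LYP-D3(BJ)/def2-SVP, 8.4 kcal/mol: inside the allowance.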